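`O=[C:8]1[N:5](Cc2ncco2)[C:6](=O)[N:1]1Cc1ncco1`

Let us look at the board. The reacting atoms form a four-membered ring of alternating nitrogen and carbon: N1, C6, N5, C8. Each of C6 and C8 carries a carbonyl oxygen, and each of N1 and N5 carries a methylene group joined to an oxazole ring. Written out, the step is `O=[C:8]1[N:5](Cc2ncco2)[C:6](=O)[N:1]1Cc1ncco1>>O=[C:8]=[N:5]Cc1ncco1.O=[C:6]=[N:1]Cc1ncco1`. The step drawn here, read from left to right, is an uncatalysed gas-phase cycloreversion of an isocyanate dimer (a 1,3-diazetidine-2,4-dione). Two bonds break, N5-C6 and C8-N1. N5-C8 rises to a double bond, and N1-C6 rises to a double bond, so each half leaves as an isocyanate with its oxazolylmethyl group.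

What would we say with only these structures in hand? The forecaster reasoned that the saturated carbon would keep each oxazole out of conjugation with the ring nitrogens. It expected a picture close to that of a simple alkyl dimer. The forecaster reasoned that the climb would be set by two polar bonds breaking at once in a four-centre geometry. The forecaster expected two delocalized isocyanate groups and the opened ring to help the products. Yet it expected the bare electronic energy to favour the single bound dimer, because bond formation would be counted with no entropic advantage for dissociation. The dimer should lie below the two separated isocyanates on the potential surface.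

Now we need numbers, and our terms come first: barriers are counted from the reactant at its lowest located minimum; unless something else is named they are given in electronic energy, in the gas phase, at ωB97M-V/def2-TZVP//B3LYP-D3(BJ)/def2-SVP. The calculation puts the saddle point at a barrier of 39.7 kcal/mol in electronic energy above the reactant at its lowest located minimum at ωB97M-V/def2-TZVP//B3LYP-D3(BJ)/def2-SVP in the gas phase. On that climb, the blind forecast of 36.0 kcal/mol for the barrier in electronic energy above the reactant at its lowest located minimum at ωB97M-V/def2-TZVP//B3LYP-D3(BJ)/def2-SVP in the gas phase lies 3.7 kcal/mol under the calculated value.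

Let us walk through the kinds of energy. With zero-point energy in the count we reach a barrier of 37.5 kcal/mol in electronic energy with zero-point energy above the reactant at its lowest located minimum at ωB97M-V/def2-TZVP//B3LYP-D3(BJ)/def2-SVP in the gas phase. Enthalpy gives a barrier of 37.8 kcal/mol in enthalpy above the reactant at its lowest located minimum at ωB97M-V/def2-TZVP//B3LYP-D3(BJ)/def2-SVP in the gas phase. The free energy of activation is the difference in Gibbs energy between the saddle point and the reactant, the quantity that enters a rate expression. The harmonic treatment gives a barrier of 36.3 kcal/mol in free energy (harmonic, 1 atm) above the reactant at its lowest located minimum at ωB97M-V/def2-TZVP//B3LYP-D3(BJ)/def2-SVP in the gas phase. Handling the low modes after Grimme gives a barrier of 36.5 kcal/mol in free energy (low modes after Grimme, 1 atm) above the reactant at its lowest located minimum at ωB97M-V/def2-TZVP//B3LYP-D3(BJ)/def2-SVP in the gas phase. Changing the standard state, we write a barrier of 36.3 kcal/mol in free energy (harmonic, 1 M) above the reactant at its lowest located minimum at ωB97M-V/def2-TZVP//B3LYP-D3(BJ)/def2-SVP in the gas phase for the harmonic case and a barrier of 36.5 kcal/mol in free energy (low modes after Grimme, 1 M) above the reactant at its lowest located minimum at ωB97M-V/def2-TZVP//B3LYP-D3(BJ)/def2-SVP in the gas phase for the low-mode case.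

Where else can the count start? The path itself offers a second zero, and from it we read a barrier of 38.8 kcal/mol in electronic energy above the minimum at the reactant end of the path at ωB97M-V/def2-TZVP//B3LYP-D3(BJ)/def2-SVP in the gas phase.

Now, where does the step lead? The path ends with a reaction energy of 7.8 kcal/mol in electronic energy between the minima at the two ends of the path at ωB97M-V/def2-TZVP//B3LYP-D3(BJ)/def2-SVP in the gas phase. Next comes a reaction energy of 5.2 kcal/mol in electronic energy between the minima at the two ends of the path at B3LYP-D3(BJ)/def2-SVP in the gas phase. We also have a reaction energy of 17.1 kcal/mol in electronic energy between the separate, relaxed molecules of the two sides at ωB97M-V/def2-TZVP//B3LYP-D3(BJ)/def2-SVP in the gas phase. The blind forecast of 8.0 kcal/mol for the reaction energy in electronic energy between the separate, relaxed molecules of the two sides at ωB97M-V/def2-TZVP//B3LYP-D3(BJ)/def2-SVP in the gas phase lies 9.1 kcal/mol under the calculated value.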